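Let us write up the bonds we have to make and break in `FC(F)(F)c1ccc([C@H:4]([CH3:9])[O:5][CH:8]=[O:3])cc1>>FC(F)(F)c1ccc([CH:4]=[CH2:9])cc1.[O:5]=[CH:8][OH:3]`: H9-O3 forms, H9-C9 breaks and C4-O5 breaks. Reading across the drawing, C9-C4 rises to a double bond, O5-C8 rises to a double bond and C8-O3 drops to a single bond. On the left, H9 is bonded to the methyl carbon C9, and O3 is the carbonyl oxygen on C8. So H9 has to travel from C9 to O3. Walking through H9, O3, C8, O5, C4 and C9 closes a loop, and at the transition state these reacting atoms form a ring of six atoms. The right-hand side of the board holds the alkene `C=Cc1ccc(C(F)(F)F)cc1` and the acid `O=CO`.

As drawn, from left to right, this step is an ester pyrolysis (syn elimination of an acid from a carboxylic or carbonic ester).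

How high does the saddle point lie above the ester? Which number do we mean by that height, and how far does it move when we vary the kind of energy, the level and the medium?

Before we write any height, we fix the convention: the level is ωB97M-V/def2-TZVP//B3LYP-D3(BJ)/def2-SVP in the gas phase and the energies are given in electronic energy, unless something else is named; a barrier is counted from the reactant at its lowest located minimum. Our starting entry is a barrier of 50.4 kcal/mol in electronic energy above the reactant at its lowest located minimum at ωB97M-V/def2-TZVP//B3LYP-D3(BJ)/def2-SVP in the gas phase.

Now we take the kinds of energy in turn. Zero-point energy comes next, and the board carries a barrier of 46.0 kcal/mol in electronic energy with zero-point energy above the reactant at its lowest located minimum at ωB97M-V/def2-TZVP//B3LYP-D3(BJ)/def2-SVP in the gas phase. Enthalpy is the following entry, with a barrier of 46.0 kcal/mol in enthalpy above the reactant at its lowest located minimum at ωB97M-V/def2-TZVP//B3LYP-D3(BJ)/def2-SVP in the gas phase.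

The free energy of activation is the difference in free energy between the saddle point and the reactant, each with its vibrational, rotational and translational contributions included. In its harmonic form we write a barrier of 45.6 kcal/mol in free energy (harmonic, 1 atm) above the reactant at its lowest located minimum at ωB97M-V/def2-TZVP//B3LYP-D3(BJ)/def2-SVP in the gas phase. A different treatment of the low modes brings a barrier of 45.8 kcal/mol in free energy (low modes after Grimme, 1 atm) above the reactant at its lowest located minimum at ωB97M-V/def2-TZVP//B3LYP-D3(BJ)/def2-SVP in the gas phase. We turn to the standard state, where the board carries a barrier of 45.6 kcal/mol in free energy (harmonic, 1 M) above the reactant at its lowest located minimum at ωB97M-V/def2-TZVP//B3LYP-D3(BJ)/def2-SVP in the gas phase. The same turn for the treatment with low modes brings a barrier of 45.8 kcal/mol in free energy (low modes after Grimme, 1 M) above the reactant at its lowest located minimum at ωB97M-V/def2-TZVP//B3LYP-D3(BJ)/def2-SVP in the gas phase.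

Next we keep the geometries and vary the level alone. The barrier in electronic energy above the reactant at its lowest located minimum in the gas phase, always with the saddle point and the minima on both sides as optimised at B3LYP-D3(BJ)/def2-SVP, comes to 44.0 kcal/mol at B3LYP-D3(BJ)/def2-SVP, 53.2 kcal/mol at M06-2X/6-311+G(d,p), 56.6 kcal/mol at M06-2X/6-31G(d), 49.4 kcal/mol at ωB97X-D/def2-TZVP and 50.4 kcal/mol at ωB97M-V/def2-TZVP.

We take the shifts one at a time. Set against B3LYP-D3(BJ)/def2-SVP, ωB97X-D/def2-TZVP//B3LYP-D3(BJ)/def2-SVP raises the barrier, counted from the reactant at its lowest located minimum, by 5.4 kcal/mol, both in electronic energy in the gas phase. On the next line of the board, set against B3LYP-D3(BJ)/def2-SVP, M06-2X/6-311+G(d,p)//B3LYP-D3(BJ)/def2-SVP raises the barrier, counted from the reactant at its lowest located minimum, by 9.2 kcal/mol, both in electronic energy in the gas phase. Then, set against B3LYP-D3(BJ)/def2-SVP, M06-2X/6-31G(d)//B3LYP-D3(BJ)/def2-SVP raises the barrier, counted from the reactant at its lowest located minimum, by 12.6 kcal/mol, both in electronic energy in the gas phase.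

What happens when we surround the molecule with a continuum? Going from the gas phase to a conductor-like polarizable continuum model of toluene at B3LYP-D3(BJ)/def2-SVP, in electronic energy, moves the barrier, counted from the reactant at its lowest located minimum, by 0.8 kcal/mol, which counts as about the same, while going from the gas phase to the SMD (solvation model based on density) continuum model of toluene at B3LYP-D3(BJ)/def2-SVP, in electronic energy, moves the barrier, counted from the reactant at its lowest located minimum, by 0.4 kcal/mol, which counts as about the same. We change the solvent and write the same pair again. Going from the gas phase to a conductor-like polarizable continuum model of acetonitrile at B3LYP-D3(BJ)/def2-SVP, in electronic energy, lowers the barrier, counted from the reactant at its lowest located minimum, by 1.4 kcal/mol, while going from the gas phase to the SMD (solvation model based on density) continuum model of acetonitrile at B3LYP-D3(BJ)/def2-SVP, in electronic energy, moves the barrier, counted from the reactant at its lowest located minimum, by 1.0 kcal/mol, which counts as about the same.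

Where does the path end? The step has a reaction energy in electronic energy between the minima at the two ends of the path at B3LYP-D3(BJ)/def2-SVP in the gas phase that comes to 8.8 kcal/mol. It also has a reaction energy in electronic energy between the minima at the two ends of the path at ωB97M-V/def2-TZVP//B3LYP-D3(BJ)/def2-SVP in the gas phase that comes to 9.5 kcal/mol.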